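`CC(C)(C)[C@@H:4]1[CH2:1][C:8](=O)[CH2:2]1`

C1-C4 breaks and C2-C8 breaks, and in the same step C1-C8 rises to a double bond and C4-C2 rises to a double bond. No bond forms between atoms that are apart in the reactant, and the whole change is `CC(C)(C)[C@@H:4]1[CH2:1][C:8](=O)[CH2:2]1>>CC(C)(C)[CH:4]=[CH2:2].O=[C:8]=[CH2:1]`. The reactant, `CC(C)(C)C1CC(=O)C1`, is a ketone with a four-membered ring of carbon atoms, and its labelled form is `CC(C)(C)[C@@H:4]1[CH2:1][C:8](=O)[CH2:2]1`. Going round the ring, the carbonyl carbon C8 is bonded to the methylene carbon C1, C1 to the methine carbon C4, C4 to the methylene carbon C2, and C2 back to C8. C8 carries the oxygen, and C4, across the ring from C8, carries one hydrogen and a tert-butyl group. The tert-butyl group is the one substituent of the ring, and it stands directly on a reacting atom, C4. C1 and C2 are neighbours of both C4 and C8, and each carries two hydrogens. Two molecules come out of the ring. One is ketene, `C=C=O`, labelled `O=[C:8]=[CH2:1]`: it holds C8 with its oxygen and C1 as its methylene end. The other is an alkene, `C=CC(C)(C)C`, labelled `CC(C)(C)[CH:4]=[CH2:2]`: it holds C4 and C2. In it C2 is a terminal methylene carbon, and C4 still carries its hydrogen and the tert-butyl group. The tert-butyl group ends up on the alkene, attached to C4 as in the reactant, and ketene carries no substituent. The three methyl groups and the quaternary carbon of the tert-butyl group keep all their bonds. For this reaction's class there is a card, counted over 32 reactions that we computed ourselves; as drawn, each is a [2+2] cycloreversion of a cyclobutanone to a ketene and an alkene, and each has a path that joins its two ends; all of them start from a 2-substituted cyclobutanone or a 3-substituted cyclobutanone. Energies are electronic energies at ωB97M-V/def2-TZVP//B3LYP-D3(BJ)/def2-SVP in the gas phase; a barrier counts from the minimum at the reactant end of the path. From 49.3 kcal/mol to 58.6 kcal/mol run the middle eight tenths of the card's barriers; the median of all is 55.2 kcal/mol. With each member left out in turn, the median of the others misses its barrier by 3.6 kcal/mol on the mean and comes within two kcal/mol for 41% of them. Left out in its turn, this reaction is given 55.1 kcal/mol. Computed for this reaction itself, the barrier is 55.3 kcal/mol. Against the card's middle eight tenths this barrier lies inside the span. The estimate is 0.2 kcal/mol too low; this miss is smaller than the card's mean error, 3.6 kcal/mol. At the saddle point, C1-C4: between 2.46 Å and 2.65 Å in eight of ten of the card's reactions, 2.58 Å by the card's estimate, 2.61 Å in the calculation; C2-C8: between 1.68 Å and 1.81 Å in eight of ten of the card's reactions, 1.73 Å by the card's estimate, 1.73 Å in the calculation. The saddle point is central, judged by how far the bond changes have come.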